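`CC[C:6]#[C:5][CH2:1][B:3]1OCCO1.FC(F)(F)[CH:7]=[O:9]`

What has to be known about the ring of six atoms, C1, C5, C6, C7, O9 and B3, in which the bonds change? Begin with the drawing and take nothing else on trust yet: `CC[C:6]#[C:5][CH2:1][B:3]1OCCO1.FC(F)(F)[CH:7]=[O:9]>>CC[C:6](=[C:5]=[CH2:1])[C@@H:7](C(F)(F)F)[O:9][B:3]1OCCO1`. As drawn, from left to right, this step is a propargylboration of an aldehyde, in which the far end of the triple bond takes the carbonyl carbon over a ring of six. Partner A is `CC[C:6]#[C:5][CH2:1][B:3]1OCCO1`, which bears C1, B3, C5 and C6, and partner B is `[O:9]=[CH:7]C(F)(F)F`, which bears C7 and O9.

In partner A, C1 is a methylene carbon that joins B3 to C5, C5 and C6 share the triple bond, and an ethyl group stands on C6. B3 bears two ring oxygens. In partner B, C7 carries a hydrogen and the trifluoromethyl group and is double-bonded to O9. Reading across the arrow, two bonds form, C6-C7 and B3-O9, and one breaks, C1-B3. C5-C1 rises to a double bond, O9-C7 drops to a single bond, and the triple bond C6-C5 ends as a double bond.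

That is only bookkeeping. What do the three forming and breaking bonds look like at the transition state, and where does that point lie between the two ends of the path?

The optimised structure has lengths of 2.35 Å for C6-C7 and 1.66 Å for B3-O9 and 1.68 Å for C1-B3 at the transition state. A length needs its end points beside it. The new bonds finish with C6-C7 at 1.53 Å at the product end of the path and B3-O9 at 1.36 Å. The bond that breaks starts from C1-B3 at 1.58 Å at the reactant end of the path.

A sceptic wants these distances on a common scale. By bond order is meant the Wiberg bond order in the IAO basis, by charge the IAO charge. On that scale, C6-C7 has made 22% of its change in bond order at the transition state, and B3-O9 has made 50% of its change in bond order. For the bond that breaks, C1-B3 has made 20% of its change in bond order.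

Do the two bonds at boron keep pace? At the transition state, B3-O9 is further along than C1-B3. And the two bonds that form? The bond order of C6-C7 at the transition state, 0.22, is smaller than that of B3-O9, 0.55. Where, then, does the whole structure lie? The three forming and breaking bonds have made 30% of their change in bond order on average at the transition state, and this is an early transition state.

Energies come next, and unless the sentence names something else, read every energy as electronic energy at B3LYP-D3(BJ)/def2-SVP in the gas phase and every barrier as measured from the complex of the two partners. Which partner gives electrons to the other? Of the two frontier pairings, the gap from the HOMO of partner A to the LUMO of partner B, 4.2 eV, is smaller than the gap from the HOMO of partner B to the LUMO of partner A, 9.4 eV.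

What does it cost to bend each partner into shape? The electronic distortion energy of partner A at B3LYP-D3(BJ)/def2-SVP in the gas phase, 23.6 kcal/mol, is larger than that of partner B, 9.2 kcal/mol. Against that cost stands an electronic interaction energy of -32.1 kcal/mol between the two distorted partners at the transition state at B3LYP-D3(BJ)/def2-SVP in the gas phase.

How high is the step? The calculation finds a barrier that comes to 12.9 kcal/mol above the complex of the two partners, in electronic energy at B3LYP-D3(BJ)/def2-SVP in the gas phase.

Where does the step end? The path closes with a reaction energy that comes to -38.4 kcal/mol between the minima at the two ends of the path, in electronic energy at B3LYP-D3(BJ)/def2-SVP in the gas phase.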